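The bonds we have to make in `C1CC1[C:3]#[N+:5][O-:1].C[C:6](C)=[N:9]CC#N>>C[C:6]1(C)[O:1][N:5]=[C:3](C2CC2)[N:9]1CC#N` are C3-N9 and O1-C6. As drawn, N9-C6 drops to a single bond, C3-N5 drops from a triple to a double bond, and C6, O1, N5, C3 and N9 end up in a five-membered ring, `C[C:6]1(C)[O:1][N:5]=[C:3](C2CC2)[N:9]1CC#N`. Let us write the partner `C[C:6](C)=[N:9]CC#N` on the board, with its cyanomethyl group on N9. Now we change one thing and put a trifluoromethyl group on that same nitrogen, `C[C:6](C)=[N:9]C(F)(F)F`, while `[O-][N+]#CC1CC1` stays as it is. N9 is itself one of the atoms taking a new bond, and C6, which takes the other new bond, is its neighbour. What does this swap do to the barrier? And what happens to each new bond at the transition state?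

We fix our terms for the energies: here the level is ωB97M-V/def2-TZVP//B3LYP-D3(BJ)/def2-SVP in the gas phase, energies are told in electronic energy and a barrier is measured from the separated molecules, save where something else is named. In the calculation, from the trifluoromethyl member to the cyanomethyl member the barrier in electronic energy above the separated molecules at ωB97M-V/def2-TZVP//B3LYP-D3(BJ)/def2-SVP in the gas phase goes up by 1.1 kcal/mol, from 8.3 kcal/mol to 9.4 kcal/mol.

Let us go to the two transition states and take the bonds one at a time. The group stands on N9. The bond to ask about next is C3-N9. How long is it in each member? In the optimised structures, C3-N9 at the transition state of the cyanomethyl member, 2.07 Å, is shorter than that bond at the transition state of the trifluoromethyl member, 2.12 Å. Then comes O1-C6, the bond that closes the ring at C6. How long is that one? For this bond the computed structures tell us that O1-C6 at the transition state of the trifluoromethyl member, 2.13 Å, is shorter than that bond at the transition state of the cyanomethyl member, 2.32 Å.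

Distance is one measure of progress, and bond order is another. Here by bond order is meant the Wiberg bond order in the IAO basis, at B3LYP-D3(BJ)/def2-SVP. How far has C3-N9 come in each member? The share of its change in bond order that C3-N9 has made at the transition state of the trifluoromethyl member, 28%, and that at the transition state of the cyanomethyl member, 29%, are about the same. And O1-C6? The share of its change in bond order that O1-C6 has made at the transition state of the cyanomethyl member, 21%, is smaller than that at the transition state of the trifluoromethyl member, 29%. Now we set the two new bonds of one structure against each other: at the transition state of the trifluoromethyl member, O1-C6 and C3-N9 are about equally far along. Where on the path do these saddle points sit? The transition state is early in both members.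

Where does each member finish, once the ring has closed? We find that the reaction energy in electronic energy between the separate, relaxed molecules of the two sides at ωB97M-V/def2-TZVP//B3LYP-D3(BJ)/def2-SVP in the gas phase for the trifluoromethyl member, -45.3 kcal/mol, is higher than that for the cyanomethyl member, -46.7 kcal/mol. One more line for the board: the barrier in electronic energy above the separated molecules at B3LYP-D3(BJ)/def2-SVP in the gas phase for the trifluoromethyl member, 4.3 kcal/mol, and that for the cyanomethyl member, 4.7 kcal/mol, are about the same.

And does the O1-C6 distance at the transition state go along with the barrier here?

In this pair the lower barrier in electronic energy above the separated molecules at ωB97M-V/def2-TZVP//B3LYP-D3(BJ)/def2-SVP in the gas phase goes with the shorter O1-C6 distance at the transition state.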